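`COC(=O)[CH:8]=[N+:5]=[N-:6].C[C:9]1=[CH:7]C1`

The reacting atoms form a ring of five: C8, N5 and N6 of the diazo ester `COC(=O)C=[N+]=[N-]`, and C9 and C7 of the methyl-substituted cyclopropene `CC1=CC1`. In labelled form the step is `COC(=O)[CH:8]=[N+:5]=[N-:6].C[C:9]1=[CH:7]C1>>COC(=O)[C@@H:8]1[N:5]=[N:6][C@@:9]2(C)C[C@@H:7]12`. C8 carries the ester group and one hydrogen, and N6 is the terminal nitrogen of the diazo unit, drawn with the negative formal charge beside the positive N5. C9 bears the methyl group, while C7 bears a hydrogen; both belong to the three-membered carbocycle, whose third member is a methylene group. Two bonds form: C8-C7 is the new carbon-carbon bond and N6-C9 is the new nitrogen-carbon bond. As drawn, C8-N5 drops to a single bond and C7-C9 drops to a single bond. The three-membered carbocycle is kept, so the product `COC(=O)[C@@H:8]1[N:5]=[N:6][C@@:9]2(C)C[C@@H:7]12` is bicyclic: a five-membered ring holding two nitrogen atoms shares the C7-C9 edge with the small ring. At the saddle point the ester carbonyl group is s-trans to the reacting C8-N5 double bond.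

Three questions are open. Where on the path does the transition state lie? How high is it? How far apart are the points at which the two new bonds reach the middle of their change? Two conventions are needed for the answers: the bond orders are of Wiberg's kind, in the IAO basis, and barriers are counted from the complex of the two partners; unless something else is named they are given in electronic energy, in the gas phase, at B3LYP-D3(BJ)/def2-SVP.

The place to look on the reactant side of the path is the pair of gaps between the partners, from C8 to C7 and from N6 to C9. In the calculation, at 24% of the stretch of the path in which the bonds change the electronic energy at B3LYP-D3(BJ)/def2-SVP in the gas phase is 15.7 kcal/mol above the complex of the two partners, with C8-C7 at 2.36 Å (bond order 0.20), N6-C9 at 2.37 Å (0.18). As for the saddle point itself, the transition state comes at 30% of the stretch of the path in which the bonds change, and judged by how far the bond changes have come, the transition state is early. The top of the path corresponds to a barrier of 16.3 kcal/mol in electronic energy above the complex of the two partners at B3LYP-D3(BJ)/def2-SVP in the gas phase. A single-point energy on the same geometries yields a barrier of 18.3 kcal/mol in electronic energy above the complex of the two partners at ωB97M-V/def2-TZVP//B3LYP-D3(BJ)/def2-SVP in the gas phase.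

Beyond the saddle point the quantity to watch is the bond order of each new bond. For the carbon-carbon bond, C8-C7 reaches half of its change at 44% of the stretch of the path in which the bonds change. For the nitrogen-carbon bond, N6-C9 reaches half of its change at 50% of that stretch. On the number of stages, the path has a single stage.

What remains is the product end, where the five-membered ring is to be inspected for the lengths of its two new bonds and for the energy relative to the starting complex. The computed path shows that at 99% of the stretch of the path in which the bonds change the electronic energy at B3LYP-D3(BJ)/def2-SVP in the gas phase is 37.5 kcal/mol below the complex of the two partners, with C8-C7 at 1.55 Å (bond order 0.97), N6-C9 at 1.60 Å (0.91).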